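Both reactions start from the same furan, `CO[c:8]1[cH:4][cH:9]o[cH:7]1`, which carries a methoxy group on C8 and has C7 and C9 as the two ring carbons bonded to the ring oxygen. Both also bring an aldehyde across those two carbons. The ethoxy member, drawn whole, runs `CO[c:8]1[cH:4][cH:9]o[cH:7]1.CCOC[CH:6]=[O:1]>>CCOC[C@@H:6]1[C@H:7]2O[C@H:9]([CH:4]=[C:8]2OC)[O:1]1`. In each reaction two bonds form, C7-C6 and C9-O1. Within the furan ring, C8-C4 rises to a double bond while C7-C8 and C4-C9 drop to single bonds, and in the aldehyde C6-O1 drops to a single bond.

One group separates the two reactions. The ethoxy member uses `CCOC[CH:6]=[O:1]` and the fluoro member `[O:1]=[CH:6]CF`, with the ethoxy or fluoro group on the methylene carbon bonded to C6. That methylene carbon gains no bond, whereas its neighbour C6 gains one. The changed group therefore stands one atom away from a reacting atom.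

How high is the barrier with each group? Does the change touch the progress of C7-C6, of C9-O1, or of neither? And where does each step end?

Here the level is ωB97M-V/def2-TZVP//B3LYP-D3(BJ)/def2-SVP in the gas phase, energies are told in electronic energy and a barrier is measured from the separated molecules, save where something else is named. For this pair, going from the fluoro member to the ethoxy member raises the barrier in electronic energy above the separated molecules at ωB97M-V/def2-TZVP//B3LYP-D3(BJ)/def2-SVP in the gas phase by 2.0 kcal/mol, from 15.9 kcal/mol to 17.9 kcal/mol. That comparison gives the size of an effect; it names no cause.

Next come the transition states. In each member the reacting atoms form a ring of six atoms, and the arrangement is endo. C6 is the atom of C7-C6 that neighbours the group's methylene carbon. The bonds to ask about are therefore C7-C6, then C9-O1. How far has each come, and how evenly do the two change? Bond orders are Wiberg bond orders in the IAO basis, at B3LYP-D3(BJ)/def2-SVP. Set side by side, the two members are about the same in the mean share of their change in bond order that the two forming bonds have made, the share of its change in bond order that C7-C6 has made, the share of its change in bond order that C9-O1 has made and the synchronicity, all at the transition state.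

Which of the two new bonds has come further within each member? At the transition state of the ethoxy member, C9-O1 is less advanced than C7-C6, and at the transition state of the fluoro member, C9-O1 is less advanced than C7-C6. Where on the path does the saddle point stand? The transition state is central in both members.

Where does each step end? For the two products, the reaction energy in electronic energy between the separate, relaxed molecules of the two sides at ωB97M-V/def2-TZVP//B3LYP-D3(BJ)/def2-SVP in the gas phase for the ethoxy member, -5.1 kcal/mol, is higher than that for the fluoro member, -6.9 kcal/mol. For the two barriers from the geometry stage, the barrier in electronic energy above the separated molecules at B3LYP-D3(BJ)/def2-SVP in the gas phase for the fluoro member, 12.6 kcal/mol, is lower than that for the ethoxy member, 14.6 kcal/mol.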